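`CC[C:2]#[N+:8][N-:3]C.C[C:6]#[C:5]C=O`

The ring in which the bonds change has five atoms: C2, N8 and N3 from one molecule, C5 and C6 from the other. The labels stand in the reaction as drawn: `CC[C:2]#[N+:8][N-:3]C.C[C:6]#[C:5]C=O>>CC[c:2]1[n:8][n:3](C)[c:6](C)[c:5]1C=O`. The step drawn here, read from left to right, is a 1,3-dipolar cycloaddition of a nitrile imine to an alkyne.

In the nitrile imine, C2 carries the ethyl group and is drawn with a triple bond to N8. N8 holds the formal positive charge and stands between C2 and N3. N3 holds the formal negative charge and carries a methyl group. In the alkyne, C5 and C6 share the triple bond; C5 carries the formyl group and C6 a methyl group.

Two bonds form: C2-C5 joins the ethyl-bearing carbon to the formyl-bearing carbon, and N3-C6 joins the methylated nitrogen to the methyl-bearing alkyne carbon. The drawn product holds these atoms in one five-membered ring, with all four substituents still in place.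

Distances and energies along the path come next. Unless something else is named, barriers are counted from the complex of the two partners and given in electronic energy, in the gas phase, at B3LYP-D3(BJ)/def2-SVP. The bond orders are of Wiberg's kind, in the IAO basis. How far apart stand C2 and C5, and N3 and C6, at the opening of the path? In the calculation, 1% of the way along the stretch of the path in which the bonds change, the electronic energy at B3LYP-D3(BJ)/def2-SVP in the gas phase lies 5.8 kcal/mol above the complex of the two partners; C2-C5 measures 2.77 Å (bond order 0.04), N3-C6 measures 2.53 Å (0.10).

C2-C5 and N3-C6 remain the two bonds to follow from here. Where does the transition state lie? The transition state comes at 26% of the stretch of the path in which the bonds change.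

How far have the two forming bonds come at that point? The two forming bonds have made 16% of their change in bond order at the transition state, on average: by that measure (under 40% early, over 60% late) it is early; where it lies on the way, in per cent of the stretch, is another measure.

How high is the climb to it? The path carries a barrier of 8.9 kcal/mol at B3LYP-D3(BJ)/def2-SVP in the gas phase, in electronic energy, above the complex of the two partners. Beside it stands a barrier of 8.8 kcal/mol at ωB97M-V/def2-TZVP//B3LYP-D3(BJ)/def2-SVP in the gas phase, in electronic energy, above the complex of the two partners.

Along the path the bonds change in one stage.

C2-C5 and N3-C6 come up once more near the close of the stretch. What do they measure there, and where does the energy stand? 98% of the way along the stretch of the path in which the bonds change, the electronic energy at B3LYP-D3(BJ)/def2-SVP in the gas phase lies 76.5 kcal/mol below the complex of the two partners; C2-C5 measures 1.50 Å (bond order 1.18), N3-C6 measures 1.41 Å (1.20). The point at 98% of that stretch is not the path's end: its energy stands 29.8 kcal/mol above the minimum at the product end of the path. The calculation gives a -106.3 kcal/mol reaction energy at B3LYP-D3(BJ)/def2-SVP in the gas phase, in electronic energy, between the minima at the two ends of the path.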